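`C/[N:2]=[N+:7](\C)[N-:6]c1ccc(F)cc1.Cl[C:8]#[CH:9]`

Methyl groups sit on N2 and N7 and a para-fluorophenyl group sits on N6 in the reaction `C/[N:2]=[N+:7](\C)[N-:6]c1ccc(F)cc1.Cl[C:8]#[CH:9]>>C[N:2]1[N:7](C)[N:6](c2ccc(F)cc2)[C:8](Cl)=[CH:9]1`. These three nitrogens form an open chain: N2 is doubly bonded to N7, N7 is singly bonded to N6, N7 carries the formal positive charge and N6 the formal negative charge. The partner is chloroethyne, a two-carbon molecule with a triple bond between C8 and C9; chlorine sits on C8 and hydrogen on C9. The two ends of the nitrogen chain meet the two ends of the triple bond. N2 bonds to the hydrogen-bearing carbon and N6 to the chlorine-bearing carbon: N2-C9 forms and N6-C8 forms. In the same step N2-N7 drops to a single bond and C9-C8 drops to a double bond. The product holds a new ring of five atoms, three nitrogens and two carbons, and it carries no formal charges. Each of N2, N7 and N6 now bears three single bonds, and C8 and C9 each bear one bond to nitrogen.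

For this reaction's class there is a card (a summary in numbers, counted over reactions of one class), made from 47 reactions that we computed ourselves; as drawn, each is a 1,3-dipolar cycloaddition of an azimine to an alkyne; without exception they pair an azimine that bears methyl groups on its middle nitrogen and one end nitrogen and a group on the other, with a terminal alkyne; for each the path counted is the one that bonds the substituted carbon of the alkyne to the end nitrogen of the dipole that bears no methyl group; they have 15 to 19 non-hydrogen atoms in all. A barrier counts from the separated molecules; all energies are electronic, at ωB97M-V/def2-TZVP//B3LYP-D3(BJ)/def2-SVP in the gas phase. From 11.3 kcal/mol to 17.7 kcal/mol run the middle eight tenths of the card's barriers; the median of all is 15.1 kcal/mol. As an estimate for a member left out, the median of the others has a mean absolute error of 2.4 kcal/mol; for 51% of the members it lies within two kcal/mol. Left out in its turn, this reaction is given 15.0 kcal/mol. The barrier that the calculation finds for this reaction is 15.9 kcal/mol. The range of eight in ten of the card's barriers has this one inside it. By 0.9 kcal/mol the estimate is too low: a miss smaller than the card's mean error, 2.4 kcal/mol. At the saddle point, for N2-C9 eight of ten of the card's reactions have 1.96 Å to 2.06 Å, the card estimates 2.01 Å, and the calculation gives 2.05 Å; for N6-C8 eight of ten of the card's reactions have 2.24 Å to 2.46 Å, the card estimates 2.33 Å, and the calculation gives 2.30 Å. Of the two forming bonds, estimate and calculation have the same one as the longer: N6-C8.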